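In `C[C@@:4]1(c2ccncc2)[CH:1]=[CH:9][O:6]1>>C/[C:4](c1ccncc1)=[CH:1]/[CH:9]=[O:6]` the one bond to be broken is O6-C4, and no pair of atoms acquires a new bond: the other three changes, at O6-C9, C1-C4 and C9-C1, are changes of order between atoms joined on both sides of the arrow. The step drawn here, read from left to right, is a four-electron ring opening of a 2H-oxete. The reactant holds a four-membered ring made of C4, C1, C9 and O6. C4 is the saturated ring carbon, a stereocentre of defined configuration as drawn; beyond its ring bonds to O6 and C1 it carries a methyl group and a pyridine ring, attached through the carbon opposite the pyridine nitrogen. C1 and C9 share the double bond of the ring, and each of them bears one hydrogen. O6 is the ring oxygen, bonded to C9 and to C4 and to nothing else. The methyl group and the pyridine ring keep their bonds to C4 in the step as drawn, and the two hydrogens stay on their carbons. O6-C4 breaks and the four-membered ring is lost. C1-C4 rises to a double bond, C9-C1 drops to a single bond and O6-C9 rises to a double bond. What is new in the product is an open chain: C9 is now an aldehyde carbon with O6 as its carbonyl oxygen, and C4 is an alkene carbon with no stereocentre, bearing the methyl group and the pyridine ring. Across C1-C4 the drawn structure places the methyl group trans to C9. Gas phase, electronic energies, barriers from the reactant at its lowest located minimum; the geometries come from B3LYP-D3(BJ)/def2-SVP. 30.0 kcal/mol at M06-2X/def2-TZVP, 27.1 kcal/mol at ωB97M-V/def2-TZVP: this step's barrier moves by -2.9 kcal/mol between the two. Among the 206 steps of its class computed alike the median move is -2.7 kcal/mol; between -3.1 kcal/mol and -2.3 kcal/mol lie eight of ten: this step lies inside that span. Add the class's median to a barrier at M06-2X/def2-TZVP: in eight of ten or more of these steps the sum lay within 0.4 kcal/mol of the barrier at ωB97M-V/def2-TZVP; on a next step of the class allow for as much. For this step the sum is 27.3 kcal/mol and the barrier at ωB97M-V/def2-TZVP 27.1 kcal/mol: 0.2 kcal/mol apart, within the allowance; with nothing added the two barriers lie 2.9 kcal/mol apart; this step is one of the 206 steps counted.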